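Let us put the step on the board exactly as drawn: `FC(F)(F)[C:7]#[N+:3][S-:9].C[C:8](C)=[N:2]C1CC1>>C[C:8]1(C)[C:7](C(F)(F)F)=[N:3][S:9][N:2]1C1CC1`. We read the groups off the structures, and we begin by naming the players: partner A is `FC(F)(F)[C:7]#[N+:3][S-:9]`, which bears N3, C7 and S9, and partner B is `C[C:8](C)=[N:2]C1CC1`, which bears N2 and C8. C7 carries the trifluoromethyl group and is triply bonded to N3, which bears the formal positive charge. S9 is the terminal atom on N3 and bears the formal negative charge. On the other side, C8 carries two methyl groups, and N2, its partner in the double bond, carries the cyclopropyl group.

As drawn, from left to right, this step is a 1,3-dipolar cycloaddition of a nitrile sulfide to an imine. This way round is one of two ways in which these two partners could add; calculation alone does not settle which way such partners take in an experiment.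

Comparing the two sides of the drawing, we see that two bonds form, C7-C8 and S9-N2. The product as drawn holds a five-membered ring. C8-N2 drops to a single bond, and C7-N3 goes from triple to double. That leaves us with some open questions. How long are the new bonds at the saddle point? How far has each come? Where does the saddle point lie between the two ends of the path? Which partner gives electrons, and what does each pay to reach that shape?

Take the lengths to begin with. The optimised saddle point has 2.19 Å for C7-C8 and 2.61 Å for S9-N2 at the transition state. For comparison, we have C7-C8 at 1.55 Å at the product end of the path and S9-N2 at 1.76 Å.

Lengths alone leave the bonding open, and we need a scale for it: the charges are IAO charges and the bond orders are of Wiberg's kind, in the IAO basis, at B3LYP-D3(BJ)/def2-SVP. The two new bonds show a bond order of 0.31 for C7-C8 at the transition state and a bond order of 0.25 for S9-N2. The two old multiple bonds show a bond order of 2.05 for C7-N3 and a bond order of 1.56 for C8-N2. In terms of progress, on average the two forming bonds stand at 30% of their change in bond order. So where are we on the path? This is an early transition state. The path has a single stage.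

Turning to energies, here the level is ωB97M-V/def2-TZVP//B3LYP-D3(BJ)/def2-SVP in the gas phase, energies are told in electronic energy and a barrier is measured from the separated molecules, save where something else is named. Which way do the electrons go? From the frontier orbitals of the separate partners, the gap from the HOMO of partner B to the LUMO of partner A at B3LYP-D3(BJ)/def2-SVP, 4.8 eV, is smaller than the gap from the HOMO of partner A to the LUMO of partner B at B3LYP-D3(BJ)/def2-SVP, 7.1 eV. At the saddle point itself, partner B has given up 0.03 e of charge at the transition state.

Now, what does it cost to bend each partner into shape? Here the electronic distortion energy of partner A at B3LYP-D3(BJ)/def2-SVP in the gas phase, 18.5 kcal/mol, is larger than that of partner B, 9.3 kcal/mol. Against that cost stands an electronic interaction energy of -20.4 kcal/mol between the two distorted partners at the transition state at B3LYP-D3(BJ)/def2-SVP in the gas phase.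

How high is the climb, then? The calculation gives a 13.0 kcal/mol barrier at ωB97M-V/def2-TZVP//B3LYP-D3(BJ)/def2-SVP in the gas phase, in electronic energy, above the separated molecules. And where does the step end? The two sides of the drawing are separated by a -47.0 kcal/mol reaction energy at ωB97M-V/def2-TZVP//B3LYP-D3(BJ)/def2-SVP in the gas phase, in electronic energy, between the separate, relaxed molecules of the two sides.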